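Look at the ring of `[O:8]=[C:2]1[O:3][C:7](C(=O)C(F)(F)F)=[C:10](Cl)[C:9]1=[O:1]` and tell me what is attached to it. The ring has five members: one oxygen, O3, and four carbons. C2 carries a carbonyl oxygen, O8, and is bonded to O3, so C2 is the carbonyl carbon of a cyclic ester. Bonded to C2 is C9, which carries a second carbonyl oxygen, O1. C10 carries the chlorine. C7 carries the trifluoroacetyl group and closes the ring back to O3. C7 and C10 share the one double bond in the ring. So what do you have? Two carbonyl carbons bonded to each other, and C2 tied into the ring by two single bonds, one to O3 and one to C9.

Now the whole change as drawn: `O=C(C(F)(F)F)[C:7]1=[C:10](Cl)[C:9](=[O:1])[C:2](=[O:8])[O:3]1>>[O+:8]#[C-:2].O=C(C(F)(F)F)[C:7](=[O:3])[C:10](Cl)=[C:9]=[O:1]`.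

What leaves? On the right you find carbon monoxide, `[C-:2]#[O+:8]`, made of C2 and O8. The other product is the open chain `[O:1]=[C:9]=[C:10](Cl)[C:7](=[O:3])C(=O)C(F)(F)F`. Count the ties at C2: O3-C2 breaks and C2-C9 breaks in the same step, and with these two bonds gone C2 and O8 are free of the rest.

What becomes of the atoms that stay? O3 was bonded to both C2 and C7, and it ends as a carbonyl oxygen on C7, so O3-C7 rises to a double bond. C10-C7 drops to a single bond, and C9-C10 rises to a double bond. C9 then has double bonds to C10 and to O1, which makes it a ketene carbon, with the chlorine still on C10. Read along the chain and you meet the trifluoroacetyl group, the carbonyl at C7, C10 with its chlorine, and finally C9 and O1. One molecule goes in and two come out, and the ring is gone.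

How high is the barrier to all of this?

Energies are electronic, at B3LYP-D3(BJ)/def2-SVP; the barrier is counted from the minimum at the reactant end of the path; each number in a solvent rests on single points at the gas-phase geometries and is set against the gas phase; 0.5 kcal/mol or less counts as about the same. The calculation finds a barrier of 30.4 kcal/mol in the gas phase. The conductor-like model raises the barrier by 2.8 kcal/mol in acetonitrile and raises it by 1.5 kcal/mol in toluene. SMD raises the barrier by 4.1 kcal/mol in acetonitrile and raises it by 2.1 kcal/mol in toluene. Between the conductor-like model and SMD the barrier differs most for acetonitrile: by 1.3 kcal/mol, SMD's being the higher. Charges are IAO charges. The labelled atoms are the ring atoms O3, C2, C9, C10 and C7 of the reactant and the carbonyl oxygens O8 on C2 and O1 on C9: O3-C2 and C2-C9 break, O3-C7 rises to a double bond, C9-C10 rises to a double bond, C2-O8 rises to a triple bond, C10-C7 drops to a single bond, and C9-O1 is drawn double on both sides. At the transition state the labelled atoms bear about as much charge, signs aside, as at the reactant end of the path. In every 100 steps computed alike whose labelled atoms bear about as much charge, signs aside, at the transition state, acetonitrile in the conductor-like model lowers the barrier in 48, raises it in 17 and leaves it about the same in 35: this step belongs to the 17 with the higher barrier; in SMD acetonitrile raises this step's barrier.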